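`C[Si-:2](C)[S@@H+:7]CCc1ccccc1F>>C[SiH:2](C)[S:7]CCc1ccccc1F`

`C[Si-:2](C)[S@@H+:7]CCc1cc(F)cc(F)c1>>C[SiH:2](C)[S:7]CCc1cc(F)cc(F)c1`

Each of the two reactions drawn here, read from left to right, is a shift of a hydrogen from sulfur to silicon in the Lewis adduct of a silylene with a single thiol molecule, the second half of the insertion into the S-H bond, computed in the gas phase.

Same in both: the reacting core. In the 2-fluorophenyl member and the 3,5-difluorophenyl member alike, the reactant has a silicon, Si2, carrying two methyl groups and bonded to a sulfur, S7. Si2 is drawn with a formal negative charge, S7 with a formal positive charge. S7 also bears H7 and a two-carbon chain, and that chain ends in a benzene ring. Bond changes, for both: Si2-H7 forms and S7-H7 breaks, in the same step. Each product is neutral as drawn: Si2 carries the former H7, the two methyl groups and S7, and S7 carries Si2 and the chain, which makes it a silane with a sulfide link.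

The one thing changed is the fluorine substitution on the ring. The 2-fluorophenyl member has one fluorine, on the ring carbon right next to the carbon bearing the chain. The 3,5-difluorophenyl member has two fluorines, on the two ring carbons that each lie two atoms round from that carbon. Note for later: all of these fluorines sit further off, on neither Si2 nor S7 nor an atom next to them, with the two chain carbons and the ring between them and S7.

No structure is optimised anew in the solvent model: the geometries are the gas-phase ones; the kind of energy and the level stay the same throughout: electronic energy, at B3LYP-D3(BJ)/def2-SVP; both members' barriers are counted from the reactant at its lowest located minimum; a gap is called only where it is larger than 1.0 kcal/mol.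

The 2-fluorophenyl member comes to a barrier of 11.0 kcal/mol in the gas phase, the 3,5-difluorophenyl member to one of 8.4 kcal/mol; the gap is 2.6 kcal/mol, and the lower barrier is the 3,5-difluorophenyl member's.

In a conductor-like polarizable continuum model of toluene the calculation gives 11.8 kcal/mol for the 2-fluorophenyl member and 10.0 kcal/mol for the 3,5-difluorophenyl member: the two lie 1.8 kcal/mol apart, and the 3,5-difluorophenyl member has the lower barrier.

With the change of medium the 2-fluorophenyl member's barrier moves by +0.8 kcal/mol and the 3,5-difluorophenyl member's by +1.6 kcal/mol; the gap between the two, counted as the 3,5-difluorophenyl member's barrier less the 2-fluorophenyl member's, changes from -2.6 kcal/mol to -1.8 kcal/mol, by 0.8 kcal/mol.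

Across 123 counted pairs of 117 reactions in this class, barriers move by 2.1 kcal/mol in the median, gaps by 0.2 kcal/mol, each taken without its sign; in eight of ten pairs the gap moves by 0.4 kcal/mol at most; taken over the 50 pairs whose gap is called in the gas phase: the same order in the conductor-like model of toluene in 43, the other order in none, too close to call in 7; the class's count takes in this pair too.

Should a further pair of this class come up, what the gap is in the gas phase serves as the estimate in the conductor-like model of toluene, and eight of ten stay within 0.4 kcal/mol of that; a barrier by itself moves by 2.1 kcal/mol in the median, at least twice as far as a gap (0.2 kcal/mol); what is counted is what the change of medium does to a pair's gap, not the error of the continuum model.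

Here the gap moves by 0.8 kcal/mol, which is beyond the allowance of 0.4 kcal/mol; the pair's order holds: the 3,5-difluorophenyl member has the lower barrier in the gas phase and in the conductor-like model of toluene.

How often such an estimate holds was counted on some computed cases of the class; for further cases it may hold less often.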